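The drawing to start from is `C/[C:5](C1OCCO1)=[S+:8]\[O-:9].COC(=O)[CH:4]=[CH2:6]>>COC(=O)[C@H:4]1[O:9][S:8][C@:5](C)(C2OCCO2)[CH2:6]1`. C5 carries a methyl group and a dioxolane ring and is doubly bonded to S8, which has a positive charge and carries O9 with a negative charge. On the alkene, C4 carries the ester group and one hydrogen, while C6 is a bare methylene end. The step drawn here, read from left to right, is a 1,3-dipolar cycloaddition of a sulfine (a thiocarbonyl oxide) to an alkene. Two bonds form: C5-C6 and O9-C4. C5-S8 drops to a single bond, and C6-C4 drops to a single bond. The product has a five-membered ring made of C4, O9, S8, C5 and C6.

From these structures one would expect a reactive sulfine and an activated alkene to give a barrier below that of an unactivated alkene. The forecaster argued that the methyl and dioxolane groups on C5 would obstruct the approach to C6 and cost something in return. For the energy of the whole step, the forecaster reasoned that two new sigma bonds replacing two pi bonds should make the step clearly favourable. It thought the sulfur-oxygen single bond in the new ring and the stabilization lost from the sulfine's sulfur-oxygen unit would take some of that gain back.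

Turning from the drawing to the calculation, what follows is electronic energy at ωB97M-V/def2-TZVP on geometries from B3LYP-D3(BJ)/def2-SVP in the gas phase wherever nothing else is named, with each barrier counted from the separated molecules. The path computed for this step runs through the exo saddle point. The calculation arrives at a barrier of 20.6 kcal/mol in electronic energy above the separated molecules at ωB97M-V/def2-TZVP//B3LYP-D3(BJ)/def2-SVP in the gas phase. The blind forecast of 16.0 kcal/mol for the barrier in electronic energy above the separated molecules at ωB97M-V/def2-TZVP//B3LYP-D3(BJ)/def2-SVP in the gas phase lies 4.6 kcal/mol under the calculated value.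

When I plan a reaction, I need to know which kind of energy a quoted barrier refers to, so I go through the same saddle point one kind at a time. Zero-point energy is the vibrational energy a molecule keeps even at absolute zero. With that term included, the saddle point stands at a barrier of 22.0 kcal/mol in electronic energy with zero-point energy above the separated molecules at ωB97M-V/def2-TZVP//B3LYP-D3(BJ)/def2-SVP in the gas phase. Enthalpy is the next kind, with a barrier of 21.4 kcal/mol in enthalpy above the separated molecules at ωB97M-V/def2-TZVP//B3LYP-D3(BJ)/def2-SVP in the gas phase. Free energy comes after that, and the harmonic treatment gives a barrier of 35.6 kcal/mol in free energy (harmonic, 1 atm) above the separated molecules at ωB97M-V/def2-TZVP//B3LYP-D3(BJ)/def2-SVP in the gas phase. Handling the low modes by Grimme's method gives a barrier of 36.4 kcal/mol in free energy (low modes after Grimme, 1 atm) above the separated molecules at ωB97M-V/def2-TZVP//B3LYP-D3(BJ)/def2-SVP in the gas phase.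

The last choice to make is the standard state. The harmonic treatment then gives a barrier of 33.7 kcal/mol in free energy (harmonic, 1 M) above the separated molecules at ωB97M-V/def2-TZVP//B3LYP-D3(BJ)/def2-SVP in the gas phase. Grimme's treatment of the low modes gives a barrier of 34.5 kcal/mol in free energy (low modes after Grimme, 1 M) above the separated molecules at ωB97M-V/def2-TZVP//B3LYP-D3(BJ)/def2-SVP in the gas phase.

That leaves the question of where the step leads, once the ring has closed. The path ends with a reaction energy of -22.6 kcal/mol in electronic energy between the minima at the two ends of the path at ωB97M-V/def2-TZVP//B3LYP-D3(BJ)/def2-SVP in the gas phase. The same path also shows a reaction energy of -25.5 kcal/mol in electronic energy between the minima at the two ends of the path at B3LYP-D3(BJ)/def2-SVP in the gas phase. The two sides give a reaction energy of -34.5 kcal/mol in electronic energy between the separate, relaxed molecules of the two sides at ωB97M-V/def2-TZVP//B3LYP-D3(BJ)/def2-SVP in the gas phase. The blind forecast of -21.0 kcal/mol for the reaction energy in electronic energy between the separate, relaxed molecules of the two sides at ωB97M-V/def2-TZVP//B3LYP-D3(BJ)/def2-SVP in the gas phase lies 13.5 kcal/mol over the calculated value.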